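As drawn, `C[C:8](=O)[N:7](C)[C:1](=O)[NH2:9]>>C[N:7]=[C:1]=O.C[C:8](=O)[NH2:9]` starts from one molecule in which N7 carries three groups: a methyl group, an acetyl group bonded through its carbonyl carbon C8, and a carbamoyl group bonded through its carbonyl carbon C1. A class here gathers steps in which the same bonds change; in this step a carbon-nitrogen bond forms, two carbon-nitrogen bonds break and a carbon-nitrogen single bond becomes a double bond; its fellow members are steps that start from one molecule, from a public data set, recomputed here. Of a structure only the changing bonds, and which of them have an atom in common, decide on membership; 10 non-hydrogen atoms is the largest member's size. The reactant is a urea with an acetyl group on one of its nitrogens: N9 is the other nitrogen, an amino nitrogen with two hydrogens, and it stands on C1 across the carbonyl carbon from N7. Besides N7, C8 carries a carbonyl oxygen and a methyl group. In the step, the amino nitrogen N9 leaves C1 and attaches to C8: C8-N9 forms, and C1-N9 and N7-C8 break. N7-C1 rises to a double bond. At the saddle point N7, C1, N9 and C8 form a ring of four atoms. The products are two molecules: methyl isocyanate, in which C1 now bears only N7 and its oxygen, and acetamide, in which C8 now bears N9 as its amide nitrogen. Barriers from the minimum at the reactant end of the path, in electronic energy, in the gas phase, on geometries optimised at B3LYP-D3(BJ)/def2-SVP. From B3LYP/def2-SVP to B3LYP-D3(BJ)/def2-SVP this step's barrier goes from 53.2 kcal/mol to 53.4 kcal/mol: by +0.2 kcal/mol. For that change the class's median is -0.7 kcal/mol over 162 steps computed alike; eight of ten lie between -1.6 kcal/mol and +0.2 kcal/mol; this step lies at the upper edge of that span. Here the allowance outweighs the class's median move, -0.7 kcal/mol; for a next step of this class computed alike, add the class's median to its barrier at B3LYP/def2-SVP and allow 0.9 kcal/mol either way for the barrier at B3LYP-D3(BJ)/def2-SVP: it held in eight of ten or more of these steps. Taken as it is, this step's barrier at B3LYP/def2-SVP misses the one at B3LYP-D3(BJ)/def2-SVP by 0.2 kcal/mol; the class's median added gives a sum of 52.5 kcal/mol, 0.9 kcal/mol away: within the allowance; for this one step adding the median widens the miss. This step belongs to the 162 steps counted.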